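`COC(=O)[C:9]1=[C:1](C)[CH2:5][S@:7](=O)[O:6][CH2:8]1>>COC(=O)[C:9]([C:1](C)=[CH2:5])=[CH2:8].O=[S:7]=[O:6]`

`CC[C:9]1=[C:1](C)[CH2:5][S@:7](=O)[O:6][CH2:8]1>>CC[C:9]([C:1](C)=[CH2:5])=[CH2:8].O=[S:7]=[O:6]`

As drawn, from left to right, either reaction is a retro-hetero-Diels-Alder loss of sulfur dioxide from a sultine to a diene.

One group tells the two structures apart: C9 carries a methoxycarbonyl group in the methoxycarbonyl member and an ethyl group in the ethyl member. Everything else is shared. Each reactant is a six-membered ring of C9, C1, C5, S7, O6 and C8, with a double bond between C1 and C9, a methyl group on C1, methylene carbons at C5 and C8, and a second oxygen doubly bonded to S7. In both reactions two bonds break, C5-S7 and C8-O6, and no new bond joins atoms that were apart. The remaining bonds change in the same step: C1-C9 drops to a single bond, while C5-C1, C9-C8 and O6-S7 each rise to a double bond. The changed group sits on C9, an atom that keeps all its neighbours and has no bond of its own broken; C9 stands next to C8, which is cut from O6, and its bonds to C1 and C8 change order. The products are sulfur dioxide, made of S7 and its two oxygens, and a diene with double bonds at C5-C1 and C9-C8, which keeps the methyl group on C1 and the varied group on C9.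

The kind of energy and the level stay the same throughout: electronic energy, at B3LYP-D3(BJ)/def2-SVP; the zero of both barriers is the reactant at its lowest located minimum; each structure is the one optimised in the gas phase, with the solvent model added by a single-point calculation; two barriers that lie 1.0 kcal/mol or less apart count as too close to call. Each member's transition state is the exo one; the endo paths are not compared here.

In the gas phase, the methoxycarbonyl member has a barrier of 18.9 kcal/mol and the ethyl member one of 22.1 kcal/mol; the methoxycarbonyl member's is the lower by 3.2 kcal/mol.

The barriers in a conductor-like polarizable continuum model of toluene are 19.5 kcal/mol for the methoxycarbonyl member and 21.9 kcal/mol for the ethyl member, a gap of 2.4 kcal/mol with the methoxycarbonyl member as the lower.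

The barriers move by +0.6 kcal/mol for the methoxycarbonyl member and by -0.2 kcal/mol for the ethyl member between the gas phase and the conductor-like model of toluene; the ethyl member's barrier less the methoxycarbonyl member's makes a gap of +3.2 kcal/mol before the change and of +2.4 kcal/mol after, a move of 0.8 kcal/mol.

For the 310 pairs counted in this class, which 270 reactions make up, a gap moves by 0.3 kcal/mol in the median where a barrier moves by 0.3 kcal/mol (sizes alone), and by 0.5 kcal/mol or less in eight pairs of ten; the order that is called in the gas phase, in 160 pairs, stands in the conductor-like model of toluene in 150, is turned round in none and is too close to call in 10; this pair is one of those counted.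

Turning to a further pair of the class, what the gap is in the gas phase serves as the estimate in the conductor-like model of toluene, and eight of ten stay within 0.5 kcal/mol of that; a barrier by itself moves by 0.3 kcal/mol in the median, no further than a gap (0.3 kcal/mol); how true the continuum model is lies outside these numbers.

This pair's gap moves by 0.8 kcal/mol, beyond the allowance of 0.5 kcal/mol; and the order stands: the lower barrier is the methoxycarbonyl member's in the gas phase and in the conductor-like model of toluene.

How often such an estimate holds was counted on some computed cases of the class; for further cases it may hold less often.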